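In `C[C:6](=[CH2:7])[C-:3](F)[N+:2](C)=[CH2:1]>>C[C:6]1=[C:3](F)[N:2](C)[CH2:1][CH2:7]1`, the bond that has to be made is C1-C7, and no bond breaks outright. As drawn, from left to right, this step is a 1,5-electrocyclisation of a C-vinyl azomethine ylide. The drawing also rewrites the neighbours of the new bond: N2-C1 drops to a single bond, C6-C7 drops to a single bond, and C3-C6 rises to a double bond.

C1 is the methylene end of the carbon-nitrogen double bond, and C7 is the methylene end of the carbon-carbon double bond. N2 carries a methyl group and the formal positive charge, C3 carries fluorine and the formal negative charge, and C6 carries the second methyl group. The product `CC1=C(F)N(C)CC1` is a five-membered ring containing one nitrogen.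

The drawing leaves several matters open. How close do the two methylene ends stand at the transition state? How far has the new bond developed there, and where do its neighbours stand? Do the two ends differ in charge as they meet? How high is the climb, and where does the step end?

By bond order is meant the Wiberg bond order in the IAO basis, by charge the IAO charge, at B3LYP-D3(BJ)/def2-SVP. At the transition state the optimised structure has C1-C7 measuring 2.52 Å at the transition state, with a C1-C7 bond order of 0.42. C1-C7 has made 29% of its change in bond order. The neighbouring bonds in that structure show a C3-C6 bond order of 1.40, an N2-C1 bond order of 1.25 and a C6-C7 bond order of 1.45. For the two methylene carbons the calculation has C1 with a charge of -0.36 e at the reactant end of the path and C7 with a charge of -0.36 e. The transition state then has C1 with a charge of -0.30 e at the transition state and C7 with a charge of -0.34 e. The transition state is early, and the path has a single stage. The path runs on to C1-C7 measuring 1.55 Å at the product end of the path.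

Now the energy of the climb. What follows is electronic energy at ωB97M-V/def2-TZVP on geometries from B3LYP-D3(BJ)/def2-SVP in the gas phase, with each barrier counted from the reactant at its lowest located minimum, wherever nothing else is named. The calculation places the transition state at a barrier of 5.9 kcal/mol at ωB97M-V/def2-TZVP//B3LYP-D3(BJ)/def2-SVP in the gas phase, in electronic energy, above the reactant at its lowest located minimum. Does a continuum medium move this value? The barrier, counted from the reactant at its lowest located minimum, moves by 0.1 kcal/mol on the way from the gas phase into the SMD (solvation model based on density) continuum model of acetonitrile, at B3LYP-D3(BJ)/def2-SVP, in electronic energy: the two values count as about the same. As for where the step ends, the closure of the ring comes with a -52.0 kcal/mol reaction energy at ωB97M-V/def2-TZVP//B3LYP-D3(BJ)/def2-SVP in the gas phase, in electronic energy, between the reactant and the product, each at its lowest located minimum.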